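`c1c[c:5]([N+:3]#[C-:4])ccc1C1CC1`

The ring carbon C5 carries the isocyanide group, and the cyclopropyl group sits opposite it on the benzene ring: `c1c[c:5]([N+:3]#[C-:4])ccc1C1CC1>>c1c[c:5]([C:4]#[N:3])ccc1C1CC1`. N3 is bonded to C5 and carries the formal positive charge, while C4 is the outer carbon and carries the formal negative charge. C5-N3 breaks and C5-C4 forms, and N3 and C4 stay triply bonded on both sides of the arrow.

The step drawn here, read from left to right, is a rearrangement of an isocyanide to a nitrile.

The forecaster pictured C5 sliding from N3 to C4 through a cyclic arrangement with partial bonds to both. It expected the ring to ease this by stabilizing the electron deficiency at C5. The forecaster thought the cyclopropyl group a mild donor that should lower the barrier slightly. It expected a small effect from a group so remote from the reacting atoms. The forecaster reasoned from this to a barrier a little under that of simple alkyl isocyanides.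

For the energy of the whole step, the forecaster reasoned that a carbon-carbon single bond and a conventional nitrile should bring a large stabilization. It reasoned that conjugation with the ring should be comparable on both sides, so the aryl part should alter the difference only slightly. A strongly downhill step was expected.

Before any number, the ground rules: what follows is electronic energy at ωB97M-V/def2-TZVP on geometries from B3LYP-D3(BJ)/def2-SVP in the gas phase wherever nothing else is named, with each barrier counted from the reactant at its lowest located minimum. The climb to the saddle point comes to a barrier of 37.0 kcal/mol in electronic energy above the reactant at its lowest located minimum at ωB97M-V/def2-TZVP//B3LYP-D3(BJ)/def2-SVP in the gas phase. The blind forecast of 37.0 kcal/mol for the barrier in electronic energy above the reactant at its lowest located minimum at ωB97M-V/def2-TZVP//B3LYP-D3(BJ)/def2-SVP in the gas phase is exactly the calculated value and counts as a hit. The minimum at the reactant end of the path gives a second starting point, with a barrier of 37.0 kcal/mol in electronic energy above the minimum at the reactant end of the path at ωB97M-V/def2-TZVP//B3LYP-D3(BJ)/def2-SVP in the gas phase.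

The whole step comes out with a reaction energy of -20.2 kcal/mol in electronic energy between the separate, relaxed molecules of the two sides at ωB97M-V/def2-TZVP//B3LYP-D3(BJ)/def2-SVP in the gas phase. The blind forecast of -24.0 kcal/mol for the reaction energy in electronic energy between the separate, relaxed molecules of the two sides at ωB97M-V/def2-TZVP//B3LYP-D3(BJ)/def2-SVP in the gas phase lies 3.8 kcal/mol under the calculated value.

Now keep the geometries and change the method. On the geometries optimised at B3LYP-D3(BJ)/def2-SVP, the saddle point's and those of the minima on both sides, the barrier in electronic energy above the reactant at its lowest located minimum in the gas phase comes to 41.8 kcal/mol at B3LYP-D3(BJ)/def2-SVP, 37.3 kcal/mol at M06-2X/6-311+G(d,p), 38.3 kcal/mol at M06-2X/6-31G(d) and 37.0 kcal/mol at ωB97M-V/def2-TZVP. Starting from the level of the geometries, going from B3LYP-D3(BJ)/def2-SVP to M06-2X/6-311+G(d,p)//B3LYP-D3(BJ)/def2-SVP, in electronic energy in the gas phase, lowers the barrier, counted from the reactant at its lowest located minimum, by 4.6 kcal/mol. In the same comparison, going from B3LYP-D3(BJ)/def2-SVP to M06-2X/6-31G(d)//B3LYP-D3(BJ)/def2-SVP, in electronic energy in the gas phase, lowers the barrier, counted from the reactant at its lowest located minimum, by 3.5 kcal/mol.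

Two solvents, each in two models, close the survey. For the first, going from the gas phase to a conductor-like polarizable continuum model of acetonitrile at B3LYP-D3(BJ)/def2-SVP, in electronic energy, moves the barrier, counted from the reactant at its lowest located minimum, by 0.1 kcal/mol, which counts as about the same; going from the gas phase to the SMD (solvation model based on density) continuum model of acetonitrile at B3LYP-D3(BJ)/def2-SVP, in electronic energy, moves the barrier, counted from the reactant at its lowest located minimum, by 0.7 kcal/mol, which counts as about the same. For the second, going from the gas phase to a conductor-like polarizable continuum model of toluene at B3LYP-D3(BJ)/def2-SVP, in electronic energy, moves the barrier, counted from the reactant at its lowest located minimum, by 0.1 kcal/mol, which counts as about the same; going from the gas phase to the SMD (solvation model based on density) continuum model of toluene at B3LYP-D3(BJ)/def2-SVP, in electronic energy, moves the barrier, counted from the reactant at its lowest located minimum, by 0.4 kcal/mol, which counts as about the same.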